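Question: how high is the barrier of the ring closure `CC(=O)O/[CH:2]=[CH:4]/[CH:7]=[CH2:3].C[N:5]=[O:1]>>CC(=O)O[C@H:2]1[CH:4]=[CH:7][CH2:3][N:5](C)[O:1]1`, and how does the figure depend on the way it is quoted?

Start from the drawn structures. The four-carbon partner `[CH2:3]=[CH:7]/[CH:4]=[CH:2]/OC(C)=O` carries an acetoxy group on C2, bound through the ester oxygen, while C3 is an unsubstituted methylene end. The two-atom partner `C[N:5]=[O:1]` has a methyl group on N5 and nothing further on O1. The new bond C3-N5 forms, and the new bond C2-O1 forms in the same step. C3-C7 drops to a single bond, C4-C2 drops to a single bond, C7-C4 rises to a double bond, and N5-O1 drops to a single bond. The product `CC(=O)O[C@H:2]1[CH:4]=[CH:7][CH2:3][N:5](C)[O:1]1` is a six-membered ring in which C2 bears two oxygen atoms. At the saddle point the reacting atoms make a ring of six, in the endo arrangement.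

The forecaster reasoned that the ester oxygen on C2 pushes electron density into the diene and raises its filled frontier orbital. It reasoned that the nitrogen-oxygen double bond is weak and offers a low-lying empty orbital, so the climb should be an easy one. For the reaction energy, the forecaster argued that trading two pi bonds for two sigma bonds should release plenty of energy. It thought that the weak nitrogen-oxygen single bond left in the ring would soften that release.

Now a convention is needed: unless something else is named, an energy here is an electronic energy at ωB97M-V/def2-TZVP on geometries from B3LYP-D3(BJ)/def2-SVP in the gas phase, and a barrier is counted from the separated molecules. For this saddle point the calculation finds a barrier in electronic energy above the separated molecules at ωB97M-V/def2-TZVP//B3LYP-D3(BJ)/def2-SVP in the gas phase that comes to 12.6 kcal/mol. On the climb, the blind forecast of 9.5 kcal/mol for the barrier in electronic energy above the separated molecules at ωB97M-V/def2-TZVP//B3LYP-D3(BJ)/def2-SVP in the gas phase came out 3.1 kcal/mol too low. The energy of the ring against its two parts: the blind forecast of -28.0 kcal/mol for the reaction energy in electronic energy between the separate, relaxed molecules of the two sides at ωB97M-V/def2-TZVP//B3LYP-D3(BJ)/def2-SVP in the gas phase came out 11.2 kcal/mol too high.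

Next the same geometries are taken through the other levels: with the saddle point and the minima on both sides kept as optimised at B3LYP-D3(BJ)/def2-SVP, the barrier in electronic energy above the separated molecules in the gas phase comes to 3.1 kcal/mol at B3LYP-D3(BJ)/def2-SVP, 7.3 kcal/mol at B3LYP-D3(BJ)/def2-TZVP, 12.1 kcal/mol at ωB97X-D/def2-TZVP and 12.6 kcal/mol at ωB97M-V/def2-TZVP. Against the geometry's own level, in electronic energy in the gas phase, the change from B3LYP-D3(BJ)/def2-SVP to B3LYP-D3(BJ)/def2-TZVP//B3LYP-D3(BJ)/def2-SVP raises the barrier, counted from the separated molecules, by 4.2 kcal/mol. Likewise, in electronic energy in the gas phase, the change from B3LYP-D3(BJ)/def2-SVP to ωB97X-D/def2-TZVP//B3LYP-D3(BJ)/def2-SVP raises the barrier, counted from the separated molecules, by 9.0 kcal/mol.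

The surrounding medium comes at the end. For acetonitrile, going from the gas phase to a conductor-like polarizable continuum model of acetonitrile at B3LYP-D3(BJ)/def2-SVP, in electronic energy, moves the barrier, counted from the separated molecules, by 0.9 kcal/mol, which counts as about the same, and going from the gas phase to the SMD (solvation model based on density) continuum model of acetonitrile at B3LYP-D3(BJ)/def2-SVP, in electronic energy, moves the barrier, counted from the separated molecules, by 0.2 kcal/mol, which counts as about the same. For toluene, going from the gas phase to a conductor-like polarizable continuum model of toluene at B3LYP-D3(BJ)/def2-SVP, in electronic energy, moves the barrier, counted from the separated molecules, by 0.6 kcal/mol, which counts as about the same, and going from the gas phase to the SMD (solvation model based on density) continuum model of toluene at B3LYP-D3(BJ)/def2-SVP, in electronic energy, moves the barrier, counted from the separated molecules, by 0.0 kcal/mol, which counts as about the same.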